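How high is the barrier when a nitrile imine meets a simple aldehyde, and how is that barrier best stated?

Let us take it patiently, and begin with the groups at the reacting atoms in `FC(F)(F)[C:8]#[N+:7][N-:2]c1ccccc1.C[CH:6]=[O:4]>>C[C@@H:6]1[N:2](c2ccccc2)[N:7]=[C:8](C(F)(F)F)[O:4]1`. A trifluoromethyl group sits on C8, a phenyl group sits on N2, and a methyl group and one hydrogen sit on C6.

The step drawn here, read from left to right, is a 1,3-dipolar cycloaddition of a nitrile imine to a carbonyl group.

Look at each molecule in turn. The nitrile imine `FC(F)(F)[C:8]#[N+:7][N-:2]c1ccccc1` has C8, N7 and N2 in a row. C8 is joined to N7 by a triple bond as drawn. N7 bears a formal positive charge, and its neighbour N2 bears a formal negative charge. The aldehyde `C[CH:6]=[O:4]` is a small molecule with one reacting double bond, the one between C6 and O4.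

Now read across the arrow and pair the atoms. The oxygen of the aldehyde goes to the carbon end of the nitrile imine, and C8-O4 forms. The carbon of the aldehyde goes to the nitrogen end, the one with the phenyl group, and N2-C6 forms. Two bonds form, then, and each joins one molecule to the other. C8-N7 drops from a triple bond to a double bond. O4-C6 drops to a single bond. N7-N2 is drawn as a single bond on both sides of the arrow.

The product `C[C@H:6]1[O:4][C:8](C(F)(F)F)=[N:7][N:2]1c1ccccc1` holds a new ring made of C6, N2, N7, C8 and O4, and the formal charges of the nitrile imine are gone from it. In that ring, C8 bears the trifluoromethyl group, N2 keeps its phenyl group, and C6 bears the methyl group and its hydrogen.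

Counted from the separated molecules; in this class two molecules meet at the saddle point; all at B3LYP-D3(BJ)/def2-SVP in the gas phase, the geometries and harmonic frequencies too. Vibrations keep half a quantum each even at absolute zero: the zero-point energy; its change on the way to the saddle point goes into the barrier. A correction of +1.2 kcal/mol leads from 3.5 kcal/mol in electronic energy to 4.7 kcal/mol with zero-point energy. Over 39 counted reactions of the class: a median of +1.4 kcal/mol, +0.8 kcal/mol to +1.9 kcal/mol for four in five. A margin of 0.6 kcal/mol around the electronic barrier plus 1.4 kcal/mol took in at least four in five of these reactions: keep it for a further reaction. For this reaction the sum is 4.9 kcal/mol, the computed barrier 4.7 kcal/mol: a gap of 0.2 kcal/mol, inside the margin.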